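Two groups flank the reacting atoms in `CC(=O)OC[C:2](=[O:1])[N-:8][N+:6]#[C:5]c1ccccc1>>CC(=O)OC[c:2]1[o:1][c:5](-c2ccccc2)[n:6][n:8]1`: an acetoxymethyl chain sits on the carbonyl carbon C2, and a phenyl ring sits on C5. Between these two carbons runs the part of the molecule that reacts. C2 carries the carbonyl oxygen O1 and is bonded to N8, N8 is bonded to N6, and N6 is joined to C5 by a triple bond as drawn. N8 bears a formal negative charge and N6 a formal positive charge, so the reactant is neutral overall while holding opposite formal charges on two neighbouring nitrogens. In this open chain O1 has one neighbour, C2, and C5 has no bond to any oxygen.

What can this row of atoms do? Read from one end it runs O1, C2, N8, N6, C5, five atoms in all, and a bond between its two ends closes a ring of five. That ring is the product as drawn: two carbons, two adjacent nitrogens and one oxygen, with O1 between C2 and C5.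

Which bonds must change for this? C5-O1 forms, and it is the one new bond; none breaks. N8-C2 rises to a double bond. C2-O1 drops to a single bond. C5-N6 drops to a double bond. The formal charges on N6 and N8 are gone from the drawn product, where every ring atom is neutral. The two nitrogens stay bonded to each other, and the acetoxymethyl chain and the phenyl ring stay on the carbons that carried them. The atoms of the ester group bear no labels, and their bonds are the same on both sides of the arrow. The change in bonding is thus confined to five atoms of one molecule.

How high is the barrier to this closure? Each number in a solvent rests on single points at the gas-phase geometries, in electronic energy at B3LYP-D3(BJ)/def2-SVP, and is set against the gas phase; the barrier is counted from the minimum at the reactant end of the path; up to 0.5 kcal/mol counts as about the same. For the closure of C5-O1, the calculation gives a barrier of 6.5 kcal/mol in the gas phase. In acetonitrile the conductor-like model raises the barrier by 1.8 kcal/mol and SMD raises it by 1.9 kcal/mol. In toluene the conductor-like model raises the barrier by 1.0 kcal/mol and SMD raises it by 1.6 kcal/mol. In the conductor-like model the barrier comes out 0.8 kcal/mol higher in acetonitrile than in toluene. Charges are IAO charges. The labelled atoms are the carbonyl oxygen O1, the carbonyl carbon C2, the two nitrogens N8 and N6, and C5, the carbon bearing the phenyl ring, and the bonds that change at them are C5-O1, N8-C2, C5-N6 and C2-O1. Signs aside, the labelled atoms bear about as much charge at the transition state as at the reactant end of the path. Of every 100 steps computed alike whose labelled atoms bear about as much charge, signs aside, at the transition state, acetonitrile in the conductor-like model lowers the barrier in 46, leaves it about the same in 36 and raises it in 18: this step is one of the 18 with the higher barrier; in SMD acetonitrile raises this step's barrier.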